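A hydroxyl group sits on the ring carbon between the two nitrogens, and the step as drawn is `Oc1[nH]c[cH:2][n:9]1>>O[c+]1[nH]c[c-:2][nH:9]1`. A hydrogen-nitrogen bond forms and a carbon-hydrogen bond breaks: this step and the other members of its class, steps that start from one molecule, taken from two public data sets and computed anew, share this pattern of bonds. For the class it counts which bonds change and which of them share an atom, nothing else in the molecule; no member has more than 9 non-hydrogen atoms. The reactant `Oc1[nH]c[cH:2][n:9]1` is a five-membered ring of three carbons and two nitrogens: an imidazole with its hydroxyl group on the carbon flanked by the nitrogens. It is drawn with no formal charges. One of the two nitrogens carries a hydrogen, and the other, N9, carries none. N9 has two ring neighbours, the carbon with the hydroxyl group and C2. C2 is a ring carbon that holds H2, and its other ring neighbour is a carbon with a hydrogen of its own, which is bonded in turn to the nitrogen that bears hydrogen. The hydroxyl group therefore stands on a direct neighbour of N9, and two ring bonds away from C2. C2 and N9 are bonded to each other, so H2 changes partner between two adjacent ring atoms: the C2-H2 bond breaks and the N9-H2 bond forms. In the product `O[c+]1[nH]c[c-:2][nH:9]1`, N9 bears the former H2, and C2 bears no hydrogen and a formal negative charge, while the carbon with the hydroxyl group has a formal positive charge. B3LYP-D3(BJ)/def2-SVP, gas phase, for energies, geometries and harmonic frequencies alike; in this class one molecule passes through the saddle point, and both barriers count from the minimum at the reactant end of the path. The energy that vibrations keep at absolute zero, the zero-point energy, differs between starting point and saddle point: that difference is added to the electronic barrier. In electronic energy the barrier is 89.6 kcal/mol, with zero-point energy 85.3 kcal/mol: this step's correction comes to -4.3 kcal/mol. 197 steps of the class are counted: their median correction is -3.7 kcal/mol, and four of five run from -4.3 kcal/mol to -3.2 kcal/mol; this step's correction lies at the lower end of that range. A margin of 0.6 kcal/mol around the electronic barrier less 3.7 kcal/mol took in at least four in five of these steps: keep it for a further step. Tried on this step: 89.6 kcal/mol with 3.7 kcal/mol taken off comes to 85.9 kcal/mol; the calculation gives 85.3 kcal/mol: 0.6 kcal/mol off, inside the margin.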